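Two bonds have to be made in `C1CC([C:6]#[N+:5][S-:7])C1.FC(F)(F)[C:2]#[CH:1]>>FC(F)(F)[c:2]1[s:7][n:5][c:6](C2CCC2)[cH:1]1`: C6-C1 and S7-C2. Nothing on the drawing breaks outright. C6-N5 and C1-C2 are drawn as triple bonds on the left and as ring bonds on the right.

Take nothing on trust and check the atoms. In `[S-:7][N+:5]#[C:6]C1CCC1` the cyclobutyl group stands on C6, N5 carries the formal positive charge, S7 carries the formal negative one, and S7 is joined to N5. In `[CH:1]#[C:2]C(F)(F)F` the trifluoromethyl group stands on C2 and the hydrogen on C1. The labels pair S7 with C2, the carbon with the trifluoromethyl group, and C6 with C1, the carbon with the hydrogen. The product `FC(F)(F)c1cc(C2CCC2)ns1` holds a five-membered ring, with the cyclobutyl group and the trifluoromethyl group as its two carbon substituents.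

The step drawn here, read from left to right, is a 1,3-dipolar cycloaddition of a nitrile sulfide to an alkyne.

The drawing stops there. It names no height, no position for the transition state and no order for the two new bonds; those are for the calculation. Heights and bond orders need terms, and the terms come now. Here, what follows is electronic energy at B3LYP-D3(BJ)/def2-SVP in the gas phase wherever nothing else is named, with each barrier counted from the complex of the two partners. For the bonds, by bond order is meant the Wiberg bond order in the IAO basis.

How many stages does the path have? The path has a single stage. Where on it does the transition state lie? The transition state lies at 22% of the stretch of the path in which the bonds change. How high is that point? The calculation gives a barrier of 6.8 kcal/mol in electronic energy above the complex of the two partners at B3LYP-D3(BJ)/def2-SVP in the gas phase. Beside it stands a barrier of 9.0 kcal/mol in electronic energy above the complex of the two partners at ωB97M-V/def2-TZVP//B3LYP-D3(BJ)/def2-SVP in the gas phase.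

A height alone names no atom. How far apart do C6 and C1 stand at that point, and S7 and C2? 22% into the stretch of the path in which the bonds change, the electronic energy at B3LYP-D3(BJ)/def2-SVP in the gas phase stands at 6.8 kcal/mol above the complex of the two partners; C6-C1 is 2.36 Å long (bond order 0.20), S7-C2 is 2.74 Å long (0.20). Is either of the two new bonds ahead there? At the transition state, S7-C2 and C6-C1 are about equally far along. A sceptic asks the same of the whole stretch: where does each bond reach its midpoint? C6-C1 is half changed at 46% of the stretch of the path in which the bonds change. S7-C2 is half changed at 50% of that stretch.

Now C6-C1 and S7-C2 again: what do their lengths and bond orders show further along the path? 74% into the stretch of the path in which the bonds change, the electronic energy at B3LYP-D3(BJ)/def2-SVP in the gas phase stands at 41.1 kcal/mol below the complex of the two partners; C6-C1 is 1.58 Å long (bond order 1.04), S7-C2 is 2.19 Å long (0.88). Note that at 74% of that stretch the path is not yet at its end: the energy there lies 40.2 kcal/mol above the minimum at the product end of the path. The calculation finds a reaction energy of -81.3 kcal/mol in electronic energy between the minima at the two ends of the path at B3LYP-D3(BJ)/def2-SVP in the gas phase.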